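In `c1[c:7]([CH2:1]C(C)C)n(c(c(c1)C(O)=O)=O)C.c1ccc2c(c1)C(=O)[N:4](C2=O)[O:8]>>[c:7]1([CH:1]C(C)C)ccc(C(O)=O)c(=O)n1C.C1(c2c(C(=O)[N:4]1[OH:8])cccc2)=O`, C1 is a methylene carbon that carries H1 and joins an isopropyl group to the ring carbon C7. C7 is bonded to the ring nitrogen, which bears a methyl group, and the same ring also holds a carbonyl group and a carboxylic acid group. On the other partner, O8 is bonded to N4, and N4 stands between two carbonyl groups. As drawn, H1-O8 forms and C1-H1 breaks. The reaction is a hydrogen atom transfer to the phthalimide N-oxyl radical.

The forecaster saw the structures, the changing bonds, the method and the questions, and no number. The forecaster reasoned that C1-H1 should be similar in strength to H1-O8 or slightly weaker. It expected a nearly central transition state. The forecaster expected the carbon side to be the longer of the two, since a carbon-hydrogen bond should be intrinsically longer than an oxygen-hydrogen bond. The forecaster reasoned that loss of zero-point energy should lower the barrier. It expected the tighter transition state to raise the free energy by a similar or slightly larger amount. The neighbouring isopropyl and methyl groups should add a small penalty.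

How long are the two bonds to H1 at the transition state? The calculation places them at 1.23 Å for H1-O8 and 1.32 Å for C1-H1 at the saddle. The forecast of 1.20 Å for H1-O8 ended up 0.03 Å too short. On the carbon side, the forecast of 1.30 Å for C1-H1 ended up 0.02 Å too short. In the reactant the computed structure has C1-H1 measuring 1.10 Å at the reactant end, and in the product it has H1-O8 of length 0.97 Å at the end of the path. The bond from C1 to the ring shows C1-C7 measuring 1.50 Å at the reactant end of the path, C1-C7 measuring 1.46 Å at the transition state and C1-C7 measuring 1.38 Å at the path's product end. On the other partner, the nitrogen-oxygen bond gives N4-O8 measuring 1.25 Å at the start of the path, N4-O8 measuring 1.32 Å in the transition state and N4-O8 measuring 1.36 Å at the path's end.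

How high is the step? The neural network potential OrbMol v2 supplied both geometries and energies. The potential was built to copy ωB97M-V/def2-TZVPD. A small network trained on related steps at the potential's target DFT level corrected each electronic energy. The measure is gas-phase free energy (298 K, 1 atm, low modes treated after Grimme), from the complex of both partners. The calculation arrives at a 20.5 kcal/mol barrier. The blind forecast of 12.0 kcal/mol for the barrier came out 8.5 kcal/mol too low. On the product side the computation yields a reaction energy that comes to 6.2 kcal/mol, from start to end of the path, the products staying together as one complex. At this level, and from complex to complex, the step is more uphill than the forecaster's guess of a similar or slightly weaker C1-H1 bond implied. The start is one located arrangement of the partners, in one conformer, which need not be the lowest. The thermal terms stem from the uncorrected potential.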